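`N/[CH:2]=[N:9]\O[C:5](O)=[CH2:7]`

Four atoms make the ring in which the bonds change: C2, C7, C5 and N9. The reaction as drawn is `N/[CH:2]=[N:9]\O[C:5](O)=[CH2:7]>>N[CH:2]1[N:9]2O[C:5]2(O)[CH2:7]1`. On the left stands an open chain. C2 carries an amino group, one hydrogen and a double bond to N9. N9 is tied through an oxygen to C5. C5 carries a hydroxyl group and a double bond to C7, the methylene end of the chain. For someone who makes molecules, the plain reading is this: nothing leaves and nothing comes in, and no hydrogen moves between atoms. The same atoms are on both sides of the arrow.

Two new bonds are needed. C2-C7 forms, a new bond from the carbon bearing the amino group to the methylene carbon. C5-N9 forms, a new bond from the carbon bearing the hydroxyl group to the nitrogen. C5-C7 drops to a single bond, and C2-N9 drops to a single bond. The oxygen stays attached on both of its sides. The product as drawn has a four-membered ring and a three-membered ring that share one bond. The shared bond is C5-N9. C5 ends up with four single bonds, to the two oxygens, to N9 and to C7. N9 has three, to C2, to C5 and to the oxygen.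

Two conventions come before any number. Unless something else is named, an energy here is an electronic energy at B3LYP-D3(BJ)/def2-SVP in the gas phase, and a barrier is counted from the minimum at the reactant end of the path. By bond order is meant the Wiberg bond order in the IAO basis, by charge the IAO charge.

Now to the atoms that must join: C2 with C7, and C5 with N9. 3% into the stretch of the path in which the bonds change, the electronic energy at B3LYP-D3(BJ)/def2-SVP in the gas phase stands at 64.3 kcal/mol above the minimum at the reactant end of the path; C2-C7 is 2.33 Å long (bond order 0.10), C5-N9 is 2.05 Å long (0.04).

How high is the top of the climb? The calculation gives a barrier of 74.7 kcal/mol in electronic energy above the minimum at the reactant end of the path at B3LYP-D3(BJ)/def2-SVP in the gas phase. Next to it stands a barrier of 71.4 kcal/mol in electronic energy above the minimum at the reactant end of the path at ωB97M-V/def2-TZVP//B3LYP-D3(BJ)/def2-SVP in the gas phase.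

Where on the path does the transition state lie? The transition state lies at 28% of the stretch of the path in which the bonds change. Judged by how far the bond changes have come, the transition state is early. The path has a single stage.

Back to the same two pairs of atoms, C2 with C7 and C5 with N9, at a second place on the path. 73% into the stretch of the path in which the bonds change, the electronic energy at B3LYP-D3(BJ)/def2-SVP in the gas phase stands at 51.3 kcal/mol above the minimum at the reactant end of the path; C2-C7 is 1.83 Å long (bond order 0.82), C5-N9 is 1.69 Å long (0.68). At 73% of that stretch the path is not yet at its end: the energy there lies 23.1 kcal/mol above the minimum at the product end of the path. The step as a whole has a reaction energy of 28.2 kcal/mol in electronic energy between the minima at the two ends of the path at B3LYP-D3(BJ)/def2-SVP in the gas phase. With the geometries unchanged, a better level, ωB97M-V/def2-TZVP, gives this step a reaction energy of +19.7 kcal/mol.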